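The forecaster thought at once of an ene-type addition on seeing the two reactants, `[H]/N=C(C)/[C:5](C)=[N:9]/[H]` and `[NH2:4][CH:6]=[CH2:3]`. It reasoned that the enamine would serve as the ene and that one imine double bond of the diimine would serve as the enophile. What the drawn structures require can be read off directly. C5-C3 forms and N9-H4 forms, while N4-H4 breaks. C6-C3 drops to a single bond, N4-C6 rises to a double bond, and C5-N9 drops to a single bond. The product is one molecule, `[H]/N=C(\C)[C:5](C)([NH2:9])[CH2:3]/[CH:6]=[N:4]/[H]`, in which C5 carries an amino group and the chain closes with a new imine at C6.

The forecaster reasoned that the lone pair on N4 would make C3 nucleophilic. It pictured C3 attacking C5 while H4 would shift from N4 to N9 within a cyclic arrangement of the reacting atoms. In the forecaster's view the conjugated diimine should be a reasonably good acceptor. The forecaster argued that negative charge developing on N9 would be stabilised by the neighbouring imine. It thought the hydrogen on N4 fairly acidic, which it expected to favour the hydrogen shift. The forecaster concluded that both sides of the ring should be well matched. From this it expected a barrier below that of a purely hydrocarbon ene reaction. The forecaster judged that a cost would remain for bringing two molecules into a ring with a partly broken bond between N4 and H4.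

On geometry, the forecaster assumed that the carbon-carbon bond should be about half made at the transition state. It expected the bond between N4 and H4 to be moderately stretched, with the hydrogen partly shared with N9. The forecaster inferred that such a transition state should be called central.

The RGD1 data set gives the saddle point and the energies: electronic energies at B3LYP-D3/TZVP in the gas phase, each side as the set optimised it, each molecule on its own. Ours, on the set's geometries, are the bond orders (Wiberg, IAO basis) and the IAO charges, at B3LYP-D3(BJ)/def2-SVP. The set assigned the saddle point to this reaction with a trained classifier, and it reports no path followed from it at a DFT level.

At the saddle point the reacting atoms form a ring of six atoms: C3, C6, N4, H4, N9 and C5. The new carbon-carbon contact is the natural place to begin, and the optimised structure has C5-C3 at 2.00 Å at the transition state. On this distance, the forecast of 2.15 Å for C5-C3 is 0.15 Å longer than the calculated value and counts as a hit. The bond order gives a second view of the same contact: the bond order of C5-C3 at the transition state, 0.51, is larger than that of N9-H4, 0.33.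

The hydrogen sits between two nitrogen atoms, and its position is described by two lengths: N9-H4 at the transition state, 1.44 Å, is longer than N4-H4, 1.17 Å. For the bond that breaks, the blind forecast of 1.25 Å for N4-H4 at the transition state is 0.08 Å longer than the calculated value and counts as a hit. Its partial character appears in an N4-H4 bond order of 0.58.

The three bonds of the ring that only change order complete the picture. The Wiberg analysis assigns a C6-C3 bond order of 1.36, an N4-C6 bond order of 1.49 and a C5-N9 bond order of 1.36.

How far has each forming or breaking bond come when set against reactant and product? For the carbon-carbon bond, C5-C3 stands at 55% of its change in bond order at the transition state. For the two bonds to hydrogen, N9-H4 stands at 36% of its change in bond order, and N4-H4 stands at 37% of its change in bond order. One pairwise statement is supported: at the transition state, C5-C3 is further along than N4-H4. As an overall figure, the three forming and breaking bonds have made 42% of their change in bond order on average at the transition state. The blind forecast that the transition state would be central holds: the saddle point is central.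

The energies remain. The data set reports a -16.2 kcal/mol reaction energy. The back reaction has a reverse barrier above the product that comes to 41.9 kcal/mol. In the forward direction the calculation finds a barrier of 25.6 kcal/mol above the separate reactants. Regarding that height, the blind forecast of 25.0 kcal/mol for the barrier lies 0.6 kcal/mol under the calculated value and counts as a hit.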